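On seeing `C[NH:7][NH:9][CH2:6][NH2:2]`, the forecaster thought of a hydrazine that could throw out ammonia in one move. The drawn structures say what has to happen. The amino nitrogen N2 sits on the methylene carbon C6, C6 is bonded to N9, and N9 is bonded to N7, which carries a methyl group and the hydrogen H7. C6-N2 breaks. N7-H7 breaks. N2-H7 forms. The fragments are ammonia, `[NH3:2]`, and `[CH2-:6]/[NH+:9]=[N:7]/C`, drawn with a negative formal charge on C6 and a positive one on N9. The reacting atoms H7, N7, N9, C6 and N2 close a ring of five atoms at the transition state.

The forecaster reasoned that the product carries separated charges with nothing around it to steady them. It expected the step to cost energy for that reason, and it expected a saddle point that would look like the products. The forecaster held that the amino nitrogen would be a poor leaving group as long as it lacked the extra hydrogen. It reasoned that H7 should already sit close to N2 by the time the carbon-nitrogen bond could stretch. The forecaster therefore pictured a transition state with H7 near its new partner and with C6-N2 clearly pulled out. The forecaster thought that the carbanion carbon would be steadied only by the neighbouring diazenium unit, and it guessed a demanding barrier on those grounds.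

Now to the geometry that the calculation gives. The bonds that break begin with a C6-N2 distance of 1.47 Å at the reactant end of the path and an N7-H7 distance of 1.02 Å. At the saddle point the calculation gives lengths of 1.14 Å for N2-H7 and 1.91 Å for C6-N2 and 1.54 Å for N7-H7 at the transition state. For the new bond to hydrogen the end value is an N2-H7 distance of 1.03 Å at the product end of the path.

How far has each bond come at that point? A word on the measures: charges are IAO charges and bond orders are Wiberg bond orders in the IAO basis, at B3LYP-D3(BJ)/def2-SVP. By the calculation, N2-H7 stands at 72% of its change in bond order at the transition state, and N7-H7 stands at 72% of its change in bond order. For the bond to the leaving nitrogen, C6-N2 stands at 52% of its change in bond order. The calculation also finds that along the path N2-H7 and N7-H7 change together, and that the path has a single stage. The hydrazine backbone shows C6-N9 with a bond order of 1.37 at the transition state and N9-N7 with a bond order of 1.04. As for charge, the nitrogen that gives up its hydrogen goes from -0.30 e on N7 at the reactant end of the path to -0.48 e on N7 at the transition state. The methylene carbon goes from -0.03 e on C6 at the reactant end of the path to -0.06 e on C6 at the transition state.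

What does all this cost? On the convention: unless something else is named, an energy here is an electronic energy at ωB97M-V/def2-TZVP on geometries from B3LYP-D3(BJ)/def2-SVP in the gas phase, and a barrier is counted from the minimum at the reactant end of the path. The calculation gives a barrier of 56.7 kcal/mol in electronic energy above the minimum at the reactant end of the path at ωB97M-V/def2-TZVP//B3LYP-D3(BJ)/def2-SVP in the gas phase. For the whole step it gives a reaction energy of 28.3 kcal/mol in electronic energy between the minima at the two ends of the path at ωB97M-V/def2-TZVP//B3LYP-D3(BJ)/def2-SVP in the gas phase.

That leaves the guesses, one at a time. On the place of the saddle point along the path: the blind forecast that the transition state would be late holds: the saddle point is late. On the new bond to hydrogen: the blind forecast of 1.25 Å for N2-H7 at the transition state came out 0.11 Å too long, which counts as a hit. On the bond to the leaving nitrogen: the forecast of 2.10 Å for C6-N2 came out 0.19 Å too long. On the height of the climb: the blind forecast of 45.0 kcal/mol for the barrier in electronic energy above the minimum at the reactant end of the path at ωB97M-V/def2-TZVP//B3LYP-D3(BJ)/def2-SVP in the gas phase came out 11.7 kcal/mol too low.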